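Both reactions use the same ketene, `O=C=C(Cl)Cl`, and in both a terminal alkyne adds across its carbon-carbon double bond to give a four-membered ring ketone, with the two chlorines on the ring carbon next to the carbonyl group. In both alkynes the internal carbon carries a methylene group, and the other alkyne carbon carries one hydrogen. Drawn with labels, one reaction is `O=[C:5]=[C:3](Cl)Cl.CC(=O)OCC[C:6]#[CH:9]>>CC(=O)OCC[C:6]1=[CH:9][C:3](Cl)(Cl)[C:5]1=O`, and the other is `O=[C:5]=[C:3](Cl)Cl.C1COC(C[C:6]#[CH:9])O1>>O=[C:5]1[C:3](Cl)(Cl)[CH:9]=[C:6]1CC1OCCO1`. The labels mean the same in the two: C3 is the ketene carbon with the chlorines, C5 the carbonyl carbon, C9 the terminal alkyne carbon and C6 the internal one. Two bonds form, C3-C9 and C5-C6. In the drawing C3-C5 drops to a single bond, and C6-C9 is the double bond of the ring.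

The one change lies in the chain on C6. The methylene group bonded to C6 carries an acetoxymethyl group in one member and a 1,3-dioxolan-2-yl group in the other. That methylene carbon separates each group from C6, a reacting atom. Does a change at this distance reach the barrier at all, and in which direction? Does it reach C5-C6, at the carbon that holds the chain, and does it reach C3-C9, at the other end of the alkyne?

Unless something else is named, an energy here is an electronic energy at ωB97M-V/def2-TZVP on geometries from B3LYP-D3(BJ)/def2-SVP in the gas phase and a barrier is counted from the separated molecules. For this change of group, from the acetoxymethyl member to the 1,3-dioxolan-2-yl member the barrier in electronic energy above the separated molecules at ωB97M-V/def2-TZVP//B3LYP-D3(BJ)/def2-SVP in the gas phase goes up by 2.8 kcal/mol, from 16.7 kcal/mol to 19.5 kcal/mol.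

Now the two transition states. By bond order is meant the Wiberg bond order in the IAO basis, by charge the IAO charge, at B3LYP-D3(BJ)/def2-SVP. The transition state is early in both members. The bond to ask about next is C5-C6, the one formed at the carbon that holds the chain. Has it come further than C3-C9 in each member? C5-C6 is further along than C3-C9 at the transition state of the acetoxymethyl member. In the other member the calculation gives the following: at the transition state of the 1,3-dioxolan-2-yl member, C5-C6 is further along than C3-C9.

Next, the two members side by side: how far has each new bond come, and what charge sits on each of C3, C5, C6 and C9? The two members are about the same in the share of its change in bond order that C3-C9 has made, the share of its change in bond order that C5-C6 has made, the charge on C3, the charge on C5, the charge on C6 and the charge on C9, all at the transition state.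

Where does the step end? The products are `CC(=O)OCCC1=CC(Cl)(Cl)C1=O` and `O=C1C(CC2OCCO2)=CC1(Cl)Cl`. For these two ring ketones, the reaction energy in electronic energy between the separate, relaxed molecules of the two sides at ωB97M-V/def2-TZVP//B3LYP-D3(BJ)/def2-SVP in the gas phase for the acetoxymethyl member, -56.7 kcal/mol, and that for the 1,3-dioxolan-2-yl member, -57.0 kcal/mol, are about the same.

Taken at the method that supplied the geometries, the barrier in electronic energy above the separated molecules at B3LYP-D3(BJ)/def2-SVP in the gas phase for the acetoxymethyl member, 8.4 kcal/mol, is lower than that for the 1,3-dioxolan-2-yl member, 13.0 kcal/mol.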